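Notes to self: start with what hangs on the reacting atoms in `FC(F)(F)/[CH:2]=[CH:8]/[CH:9]=[CH:4]/CCC/[CH:7]=[CH:1]/C(F)(F)F>>FC(F)(F)[C@@H:2]1[CH:8]=[CH:9][C@@H:4]2CCC[C@H:7]2[C@@H:1]1C(F)(F)F`. The left end of the chain has a trifluoromethyl group on C2, and C2 is doubly bonded to C8. C8 is singly bonded to C9, and C9 is doubly bonded to C4. Those four carbons make up the diene unit, and each bears one hydrogen. C4 also carries the tether, three methylene groups in a row, and the tether ends on C7. C7 is doubly bonded to C1, and C1 carries the second trifluoromethyl group. Mark the layout: the two ends of the diene unit bear different groups, with the trifluoromethyl group on C2 and the tether on C4. The isolated double bond has the same two groups, with the tether on C7 and the trifluoromethyl group on C1. C8 and C9 carry hydrogen and no substituent.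

As drawn, from left to right, this step is an intramolecular Diels-Alder reaction.

Now read across the arrow. One molecule goes in and one molecule comes out. C2-C1 forms, joining the two carbons that bear trifluoromethyl groups. C4-C7 forms, joining the two carbons that bear the tether. C8-C9 rises to a double bond, the one double bond left in the product. C2-C8 drops to a single bond. C9-C4 drops to a single bond. C1-C7 drops to a single bond. Two bonds form and none breaks outright, while the other four carbon-carbon links of the reacting chain stay in place with a new order.

The product is a bicycle: a six-membered ring and a five-membered ring sharing one edge. Going round the six-membered ring as drawn gives C2, C8, C9, C4, C7, C1 and back to C2. The shared edge is C4-C7, the new bond, and the three methylene groups of the tether complete the five-membered ring. The trifluoromethyl groups end up on neighbouring ring carbons, C2 and C1, and the product drawing specifies the configuration at C2, C4, C7 and C1.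

How far a bond has come means the share that it has made of its change in Wiberg bond order between the path's two ends; energies are electronic, at B3LYP-D3(BJ)/def2-SVP, in the gas phase, counted from the minimum at the reactant end of the path. The barrier comes to 21.1 kcal/mol, the reaction energy to -28.5 kcal/mol. The saddle point in numbers: C2-C1 2.33 Å (bond order 0.33) and C4-C7 2.16 Å (bond order 0.38). At the saddle point the two forming bonds have come 37% of their way on the mean; its class, 166 steps computed alike, has a median of 35%, with eight of ten from 33% to 38%: this step lies at the upper edge of that span, within a point of its end. Of these steps the half with a reaction energy of -36.3 kcal/mol or under has its saddle points at a median of 34%, the other half at 37%: in this class the bonds have come less far at the saddle points of the more downhill steps; this step is of the less downhill half. Three classes, computed alike and ordered by their median reaction energies, each with that median and, behind it, the median of how far the bonds have come at its saddle points: this step's class, 166 steps: -36.3 kcal/mol, 35%; a [2+2] cycloaddition of two ketenes to a 4-alkylidene beta-lactone (the diketene type), 251 steps: -30.8 kcal/mol, 33%; a retro-Diels-Alder loss of an alkyne from a 7-oxanorbornadiene to a furan, 90 steps: +11.2 kcal/mol, 60%. In this step's class the bonds have come within 3 points of the class's median in eight of ten or more of the steps: so much to allow for on a next step of the class; less far the more downhill that next step is.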